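`C[CH:3]=[N+:9]=[N-:7].CCC[C:2]#[C:1]C`

Let us start with the ring of five atoms in which the bonds change, and go round it on the board: C3, N9, N7, C1, C2, and back to C3. Three of these atoms come from one molecule and two from the other. The reaction as drawn is `C[CH:3]=[N+:9]=[N-:7].CCC[C:2]#[C:1]C>>CCC[C:2]1=[C:1](C)[N:7]=[N:9][C@@H:3]1C`. The step drawn here, read from left to right, is a 1,3-dipolar cycloaddition of a diazo compound to an alkyne.

We take the left side one molecule at a time. In `C[CH:3]=[N+:9]=[N-:7]`, a chain of three atoms runs C3, N9, N7: C3 carries a methyl group and one hydrogen, N9 bears the formal positive charge, and N7, at the end of the chain, bears the formal negative charge. In `CCC[C:2]#[C:1]C`, C2 and C1 are joined by the triple bond; C2 carries a propyl group and C1 a methyl group. On the right stands `CCC[C:2]1=[C:1](C)[N:7]=[N:9][C@@H:3]1C`, and there the two ends of the chain are tied to the two alkyne carbons.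

Two bonds form: C3-C2 and N7-C1. Each closes one side of the ring. C3-N9 drops to a single bond. C2-C1 is drawn triple on the left and double on the right. The two formal charges of the left side are gone on the right, where N7 and N9 stand joined by a double bond and C3 keeps its methyl group and its hydrogen. C2 keeps the propyl group and C1 the methyl group, both now ring atoms.

Now we need numbers, and the numbers need their terms. For all that comes, what follows is electronic energy at B3LYP-D3(BJ)/def2-SVP in the gas phase, with each barrier counted from the complex of the two partners, wherever nothing else is named. Alongside that, bond orders are Wiberg bond orders in the IAO basis and charges are IAO charges.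

Where does the transition state lie? The transition state lies at 31% of the stretch of the path in which the bonds change. How far have the bond changes come there? Judged by how far the bond changes have come at the transition state, 26% on average (under 40% early, over 60% late), the transition state is early; the per cent of the stretch says where it lies on the way, which is another measure. How high is the barrier? The climb comes out as a barrier that comes to 18.8 kcal/mol above the complex of the two partners, in electronic energy at B3LYP-D3(BJ)/def2-SVP in the gas phase. Right beside it stands a barrier that comes to 20.6 kcal/mol above the complex of the two partners, in electronic energy at ωB97M-V/def2-TZVP//B3LYP-D3(BJ)/def2-SVP in the gas phase. The path has a single stage.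

We put our eyes on C3-C2 and N7-C1. At 51% of the stretch of the path in which the bonds change, the electronic energy at B3LYP-D3(BJ)/def2-SVP in the gas phase is 12.1 kcal/mol above the complex of the two partners, with C3-C2 at 2.03 Å (bond order 0.59), N7-C1 at 2.13 Å (0.49). We stay with C3-C2 and N7-C1 on the board. At 98% of that stretch the energy is -36.5 kcal/mol, with C3-C2 at 1.56 Å (bond order 0.97), N7-C1 at 1.56 Å (0.98). From the point at 98% of that stretch the energy has 11.6 kcal/mol yet to fall to the minimum at the product end of the path. The step comes with a reaction energy that comes to -48.1 kcal/mol between the minima at the two ends of the path, in electronic energy at B3LYP-D3(BJ)/def2-SVP in the gas phase.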